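`C/[CH:3]=[CH:2]\N.[H]/N=[C:1](/C)[NH2:5]`

What does this step do to its atoms, and how far apart do its barriers lie between two kinds of calculation?

Start with the groups on the reacting atoms as drawn: in the alkene, C3 bears a methyl group and C2 an amino group, with C2 and C3 joined by a double bond; in the amidine, C1 bears a methyl group, an imine nitrogen with its hydrogen, and the amino nitrogen N5: `C/[CH:3]=[CH:2]\N.[H]/N=[C:1](/C)[NH2:5]>>[H]/N=[C:1](/C)[C@H:3](C)[CH:2](N)[NH2:5]`.

The steps classed with this one are steps that start from two molecules, taken from a public data set and computed anew; they share one pattern of bonds with it: a carbon-carbon bond forms, a carbon-nitrogen bond forms, a carbon-nitrogen bond breaks and a carbon-carbon double bond becomes a single bond.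

Membership goes by the changing bonds and by which of them share an atom, not by what else the molecules bear; the largest member has 10 non-hydrogen atoms.

Two new bonds form between the molecules: C1-C3 joins the amidine carbon to the methyl-bearing alkene carbon, and N5-C2 joins the amino nitrogen of the amidine to the alkene carbon that bears the amino group. C1-N5 breaks, and C2-C3 drops to a single bond. At the saddle point the reacting atoms form a ring of four atoms. What is new in the product is an open chain in which C1, with its imine nitrogen and methyl group, is bonded to C3; C3 is a stereocentre bearing a methyl group and a hydrogen; and C2 bears two amino groups, one of them N5.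

Both barriers are electronic energies in the gas phase, counted from the separated molecules, on geometries from B3LYP-D3(BJ)/def2-SVP.

From M06-2X/def2-TZVP to ωB97M-V/def2-TZVP this step's barrier goes from 55.6 kcal/mol to 54.5 kcal/mol: by -1.1 kcal/mol.

For that change the class's median is -0.9 kcal/mol over 217 steps computed alike; eight of ten lie between -2.0 kcal/mol and +0.2 kcal/mol; this step lies inside that span.

Here the allowance outweighs the class's median move, -0.9 kcal/mol; for a next step of this class computed alike, add the class's median to its barrier at M06-2X/def2-TZVP and allow 1.1 kcal/mol either way for the barrier at ωB97M-V/def2-TZVP: in the class itself that held for eight of ten or more of the steps.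

This step's own barriers, 55.6 kcal/mol at M06-2X/def2-TZVP and 54.5 kcal/mol at ωB97M-V/def2-TZVP, differ by 1.1 kcal/mol; the sum with the median, 54.7 kcal/mol, is 0.2 kcal/mol off, within the allowance.

The 217 steps counted include this step.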